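This case starts from structures alone: `C[C:9](=O)[O:7]/[CH:2]=[CH:5]\[CH:8]=[N:3]\C1OCCO1>>C[C:9](=O)[N:3](C1OCCO1)/[CH:8]=[CH:5]\[CH:2]=[O:7]`. The forecaster reasoned that the carbon chain C2, C5, C8 would act as a tether and would give the lone pair of N3 a favorable approach to the carbonyl carbon C9. As drawn, from left to right, this step is a 1,5-shift of an acyl group from oxygen to nitrogen. In the reactant, O7 carries the acetyl group and stands on C2, while N3 is the imine nitrogen at the far end of the chain and bears a dioxolanyl group. In the product, the acetyl group stands on N3 and O7 is the oxygen of an aldehyde. The drawings therefore fix what has to change in the same step: N3-C9 forms and O7-C9 breaks, C8-C5 and C2-O7 each rise to a double bond, and N3-C8 and C5-C2 each drop to a single bond.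

The forecaster judged that the lone pair on N3 would be moderately available and that the ester carbonyl would be an ordinary electrophile. It reasoned that the gas phase would offer no solvent to stabilize charge building up on the tetrahedral carbon and on the departing oxygen. The cyclic arrangement and the shifting pi bonds should still keep the cost beneath that of an intermolecular attack. At the transition state, C9 should be roughly tetrahedral, with both partial bonds long. The forecaster argued that an amide paired with a conjugated enal should be more stable than an enol ester plus an imine. It expected the forming bond to N3 to be a little shorter than the breaking bond to O7, because the product side should be favored and the pi system of the chain should already be reorganizing, though the first reason mistakenly reverses Hammond's postulate, by which a favored product points to an earlier transition state. The transition state as a whole was expected to be central.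

Now the energies. Unless something else is named, an energy here is an electronic energy at ωB97M-V/def2-TZVP on geometries from B3LYP-D3(BJ)/def2-SVP in the gas phase, and a barrier is counted from the minimum at the reactant end of the path. For the overall balance of the step, the calculation yields a -0.5 kcal/mol reaction energy in electronic energy between the minima at the two ends of the path at ωB97M-V/def2-TZVP//B3LYP-D3(BJ)/def2-SVP in the gas phase. The climb to the transition state comes to a barrier of 12.7 kcal/mol in electronic energy above the minimum at the reactant end of the path at ωB97M-V/def2-TZVP//B3LYP-D3(BJ)/def2-SVP in the gas phase. The blind forecast of 27.0 kcal/mol for the barrier in electronic energy above the minimum at the reactant end of the path at ωB97M-V/def2-TZVP//B3LYP-D3(BJ)/def2-SVP in the gas phase lies 14.3 kcal/mol over the calculated value. The path has a single stage.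

Next, the geometry of the two bonds at C9. The amide of the product has N3-C9 at 1.49 Å at the product end of the path. The optimised saddle point has N3-C9 at 1.87 Å at the transition state. The forecast of 1.80 Å for N3-C9 is 0.07 Å shorter than the calculated value and counts as a hit. The ester of the reactant has O7-C9 at 1.38 Å at the reactant end of the path, and the saddle point has O7-C9 at 1.61 Å at the transition state. On the oxygen side, the forecast of 1.85 Å for O7-C9 is 0.24 Å longer than the calculated value. The guess that the forming N3-C9 bond would be shorter than the breaking O7-C9 bond does not hold.

The remaining question concerns electrons more than distances. Bond orders are Wiberg bond orders in the IAO basis and charges are IAO charges, at B3LYP-D3(BJ)/def2-SVP. At the saddle point, the calculation assigns an N3-C9 bond order of 0.46 at the transition state and an O7-C9 bond order of 0.62. The chain shows an N3-C8 bond order of 1.61 and a C5-C2 bond order of 1.51. Beside these stand a C8-C5 bond order of 1.26 and a C2-O7 bond order of 1.31. N3-C9 has covered 51% of the way to its product bond order, and O7-C9 has covered 39% of the way to its product bond order. On average the two forming and breaking bonds stand at 45% of their change in bond order. The same structure carries a synchronicity of 0.86 at the transition state. That leaves the character of the saddle point as a whole. The blind forecast that the transition state would be central holds: the transition state is central.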